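I begin with the drawing: `Clc1cccc([C:6]2([C:7](=[O:1])[N-:5][Br:9])CCC2)c1>>Clc1cccc([C:6]2([N:5]=[C:7]=[O:1])CCC2)c1.[Br-:9]`. The reactant has a four-membered carbon ring. C6 belongs to that ring and also carries a benzene ring with one chlorine on it. The fourth group on C6 is the carbonyl carbon C7, which bears O1 and N5. N5 carries the formal negative charge, and Br9 is bonded to it.

As drawn, from left to right, this step is a Hofmann rearrangement of an N-haloamide anion to an isocyanate and a halide ion.

Now I do the bookkeeping. C6-N5 forms. C6-C7 breaks. N5-Br9 breaks. C7-N5 rises to a double bond. The bromine leaves as bromide. So C6 trades C7 for N5 as a partner and keeps its ring and its aryl group.

That leaves me with open questions. Does an intermediate lie between the two ends? How stretched are the bonds at the saddle point? Where does the negative charge go? How high is the barrier?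

I take the path next. The path runs in one stage. Its saddle point has a single imaginary frequency of 428i cm-1.

Now the lengths. In the reactant I note C6-C7 measuring 1.57 Å at the reactant end of the path and N5-Br9 measuring 1.96 Å. Against these stands C6-N5 at 2.21 Å and C6-C7 at 1.82 Å and N5-Br9 at 2.51 Å at the transition state. The new bond finishes with C6-N5 measuring 1.45 Å at the product end of the path.

How far has each bond come? Bond orders are Wiberg bond orders in the IAO basis and charges are IAO charges, at B3LYP-D3(BJ)/ma-def2-SVP (with p functions on hydrogen). For the new bond, C6-N5 has covered 20% of the way to its product bond order at the transition state. For the two breaking bonds, C6-C7 has covered 44% of the way to its product bond order, and N5-Br9 has covered 62% of the way to its product bond order. I want the sequence as well. Along the path C6-C7 changes before C6-N5, and along the path N5-Br9 changes before C6-N5.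

Where between reactant and product does this saddle point lie? The three forming and breaking bonds have made 42% of their change in bond order on average at the transition state, and the transition state is central.

I turn to the negative charge. Br9 goes from -0.10 e on Br9 at the reactant end of the path to -0.66 e on Br9 at the transition state. N5 goes from -0.57 e on N5 at the reactant end of the path to -0.38 e on N5 at the transition state.

Now I need the height. What follows is electronic energy at M06-2X/def2-TZVP on geometries from B3LYP-D3(BJ)/ma-def2-SVP (with p functions on hydrogen) in a conductor-like polarizable continuum model of water, with each barrier counted from the minimum at the reactant end of the path, wherever nothing else is named; the geometries were optimised in that medium too. The climb comes out as a barrier of 18.5 kcal/mol above the minimum at the reactant end of the path, in electronic energy at M06-2X/def2-TZVP//B3LYP-D3(BJ)/ma-def2-SVP (with p functions on hydrogen) in a conductor-like polarizable continuum model of water.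

Where does the step end? The calculation closes it with a reaction energy of -42.2 kcal/mol between the minima at the two ends of the path, in electronic energy at M06-2X/def2-TZVP//B3LYP-D3(BJ)/ma-def2-SVP (with p functions on hydrogen) in a conductor-like polarizable continuum model of water.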